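Let us start with the ketone on the board, `C[C@H:3]1[C:2](=[O:9])[CH2:4][CH:7]=[C:8]1C1CC1`. The carbonyl carbon C2 stands in a five-membered ring, and its ring neighbours are C3 and C4. C3 carries a methyl group and C4 is a methylene carbon. Across the ring from C2, C7 and C8 share the double bond, and C8 carries a cyclopropyl group. The whole step reads `C[C@H:3]1[C:2](=[O:9])[CH2:4][CH:7]=[C:8]1C1CC1>>C/[CH:3]=[C:8](\C1CC1)[CH:7]=[CH2:4].[C-:2]#[O+:9]`. The step drawn here, read from left to right, is a cheletropic loss of carbon monoxide from a cyclic ketone to a diene. Reading across the arrow, C3-C2 and C4-C2 break, C3-C8 and C7-C4 rise to double bonds, C8-C7 drops to a single bond, and C2-O9 becomes the bond of free carbon monoxide.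

What would one expect from these structures alone? The forecaster reasoned that both bonds to C2 must stretch far before the conjugation of the diene and the free carbon monoxide repay anything. It expected the methyl group on C3 and the cyclopropyl group on C8 to help a little, so a barrier somewhat below that of an unsubstituted ring should result. The forecaster reasoned that breaking two single bonds would be only partly repaid by one new pi bond and the gain at the carbon-oxygen bond. It expected the step to cost energy on the electronic surface, with the conjugated diene and the cyclopropyl group keeping that cost in check.

Now we need a convention for the numbers. Unless something else is named, an energy here is an electronic energy at ωB97M-V/def2-TZVP on geometries from B3LYP-D3(BJ)/def2-SVP in the gas phase, and a barrier is counted from the reactant at its lowest located minimum. For our saddle point, the calculation finds a barrier in electronic energy above the reactant at its lowest located minimum at ωB97M-V/def2-TZVP//B3LYP-D3(BJ)/def2-SVP in the gas phase that comes to 55.8 kcal/mol. On the height of this climb, the blind forecast of 47.0 kcal/mol for the barrier in electronic energy above the reactant at its lowest located minimum at ωB97M-V/def2-TZVP//B3LYP-D3(BJ)/def2-SVP in the gas phase came out 8.8 kcal/mol too low.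

We can now walk through the kinds of energy, one at a time. Zero-point energy is the vibrational energy that a molecule keeps even in its lowest vibrational state. That term brings us to a barrier in electronic energy with zero-point energy above the reactant at its lowest located minimum at ωB97M-V/def2-TZVP//B3LYP-D3(BJ)/def2-SVP in the gas phase that comes to 53.3 kcal/mol. Next on the board we write a barrier in enthalpy above the reactant at its lowest located minimum at ωB97M-V/def2-TZVP//B3LYP-D3(BJ)/def2-SVP in the gas phase that comes to 53.7 kcal/mol. Then comes a barrier in free energy (harmonic, 1 atm) above the reactant at its lowest located minimum at ωB97M-V/def2-TZVP//B3LYP-D3(BJ)/def2-SVP in the gas phase that comes to 52.9 kcal/mol. The standard state is the next thing we change, and that entry is a barrier in free energy (harmonic, 1 M) above the reactant at its lowest located minimum at ωB97M-V/def2-TZVP//B3LYP-D3(BJ)/def2-SVP in the gas phase that comes to 52.9 kcal/mol. Going back to the first standard state, we give the low modes their own treatment and write a barrier in free energy (low modes after Grimme, 1 atm) above the reactant at its lowest located minimum at ωB97M-V/def2-TZVP//B3LYP-D3(BJ)/def2-SVP in the gas phase that comes to 52.9 kcal/mol. Both changes at once leave us with a barrier in free energy (low modes after Grimme, 1 M) above the reactant at its lowest located minimum at ωB97M-V/def2-TZVP//B3LYP-D3(BJ)/def2-SVP in the gas phase that comes to 52.9 kcal/mol.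

Now let us ask where the count begins. The minimum at the reactant end of the path is a starting point of its own. Beside our first entry we can put a barrier in electronic energy above the minimum at the reactant end of the path at ωB97M-V/def2-TZVP//B3LYP-D3(BJ)/def2-SVP in the gas phase that comes to 55.8 kcal/mol.

Where does the step lead? On the geometry level itself, the calculation has a reaction energy in electronic energy between the minima at the two ends of the path at B3LYP-D3(BJ)/def2-SVP in the gas phase that comes to 29.4 kcal/mol. Our second entry here is a reaction energy in electronic energy between the minima at the two ends of the path at ωB97M-V/def2-TZVP//B3LYP-D3(BJ)/def2-SVP in the gas phase that comes to 25.9 kcal/mol. The third entry is a reaction energy in electronic energy between the separate, relaxed molecules of the two sides at ωB97M-V/def2-TZVP//B3LYP-D3(BJ)/def2-SVP in the gas phase that comes to 25.9 kcal/mol. The blind forecast of 10.0 kcal/mol for the reaction energy in electronic energy between the separate, relaxed molecules of the two sides at ωB97M-V/def2-TZVP//B3LYP-D3(BJ)/def2-SVP in the gas phase came out 15.9 kcal/mol too low.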